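I start from the drawing: `N#C[c:6]1[cH:1][cH:9]o[cH:2]1.C[C:3](c1ncco1)=[S:7]>>C[C@@:3]1(c2ncco2)[C@@H:2]2O[C@@H:9]([CH:1]=[C:6]2C#N)[S:7]1`. The cyano group sits on C6, and C6 is the ring neighbour of C2. C2 and C9 flank the oxygen of the furan ring. C3 carries a methyl group and an oxazole ring, and S7 is double-bonded to C3. Two bonds must form: C2-C3 and C9-S7. C3-S7 drops to a single bond. C2-C6 and C1-C9 drop to single bonds. C6-C1 rises to a double bond. As drawn, from left to right, this step is a hetero-Diels-Alder reaction of a diene with a thiocarbonyl compound.

The saddle point is exo, and its reacting atoms form a ring of six atoms. I take its structure and the minima on both sides as optimised at B3LYP-D3(BJ)/def2-SVP. Every other level is a single point on those structures. How high is the barrier at each level? How far apart do the levels stand for this one saddle point? And what becomes of the reaction energy?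

Unless the sentence names something else, read every energy as electronic energy at B3LYP-D3(BJ)/def2-SVP in the gas phase and every barrier as measured from the separated molecules. My anchor is a barrier that comes to 9.6 kcal/mol above the separated molecules, in electronic energy at B3LYP-D3(BJ)/def2-SVP in the gas phase. I keep the basis set and change the method, and the calculation gives a barrier that comes to 20.2 kcal/mol above the separated molecules, in electronic energy at B3LYP/def2-SVP//B3LYP-D3(BJ)/def2-SVP in the gas phase. Then I change the basis set and find a barrier that comes to 10.0 kcal/mol above the separated molecules, in electronic energy at B3LYP-D3(BJ)/6-31G(d)//B3LYP-D3(BJ)/def2-SVP in the gas phase. Next comes a barrier that comes to 12.7 kcal/mol above the separated molecules, in electronic energy at M06-2X/def2-TZVP//B3LYP-D3(BJ)/def2-SVP in the gas phase. The final entry is a barrier that comes to 13.6 kcal/mol above the separated molecules, in electronic energy at ωB97X-D/6-311+G(d,p)//B3LYP-D3(BJ)/def2-SVP in the gas phase.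

Now the reaction energies, in the same order. I begin with a reaction energy that comes to -5.9 kcal/mol between the separate, relaxed molecules of the two sides, in electronic energy at B3LYP-D3(BJ)/def2-SVP in the gas phase. Beside it I put a reaction energy that comes to 4.6 kcal/mol between the separate, relaxed molecules of the two sides, in electronic energy at B3LYP/def2-SVP//B3LYP-D3(BJ)/def2-SVP in the gas phase. The third value is a reaction energy that comes to -6.5 kcal/mol between the separate, relaxed molecules of the two sides, in electronic energy at B3LYP-D3(BJ)/6-31G(d)//B3LYP-D3(BJ)/def2-SVP in the gas phase. The fourth is a reaction energy that comes to -7.5 kcal/mol between the separate, relaxed molecules of the two sides, in electronic energy at M06-2X/def2-TZVP//B3LYP-D3(BJ)/def2-SVP in the gas phase. I close this list with a reaction energy that comes to -9.2 kcal/mol between the separate, relaxed molecules of the two sides, in electronic energy at ωB97X-D/6-311+G(d,p)//B3LYP-D3(BJ)/def2-SVP in the gas phase.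

Now I set each barrier beside the one from the geometry's own level. The dispersion term comes up for inspection there. Here, at B3LYP-D3(BJ)/def2-SVP, in electronic energy, the D3(BJ) dispersion term lowers the barrier, counted from the separated molecules, by 10.6 kcal/mol. For the change of basis set, from B3LYP-D3(BJ)/def2-SVP to B3LYP-D3(BJ)/6-31G(d)//B3LYP-D3(BJ)/def2-SVP the barrier, counted from the separated molecules, moves by 0.4 kcal/mol: the two values count as about the same; both barriers are in electronic energy in the gas phase. I move on to the next method: from B3LYP-D3(BJ)/def2-SVP to M06-2X/def2-TZVP//B3LYP-D3(BJ)/def2-SVP the barrier, counted from the separated molecules, rises by 3.1 kcal/mol; both barriers are in electronic energy in the gas phase. One comparison remains: from B3LYP-D3(BJ)/def2-SVP to ωB97X-D/6-311+G(d,p)//B3LYP-D3(BJ)/def2-SVP the barrier, counted from the separated molecules, rises by 4.0 kcal/mol; both barriers are in electronic energy in the gas phase.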